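Notes to self on the amidine shift in `[H]/N=[C:1](\N)[CH:4](/[C:3](C)=[N:8]/[H])[NH2:6]`, which goes to `[H]/N=[C:1](\N)[C:3](C)([NH2:8])/[CH:4]=[N:6]/[H]`. What the drawing shows: C1 is the amidine carbon, carrying an imine nitrogen and an amino group. It is bonded to C4, a saturated carbon that also carries the amino nitrogen N6 with its hydrogen H6. Next to C4 sits C3, which bears a methyl group and is doubly bonded to the imine nitrogen N8. In the product the roles of C3 and C4 are swapped. C3-C1 forms and C4-C1 breaks, so the amidine group moves over to the neighbouring carbon. N8-H6 forms and N6-H6 breaks, so the hydrogen changes nitrogen. C4-N6 rises to a double bond and C3-N8 drops to a single bond. The reacting atoms form a ring of six atoms at the transition state.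

What would one guess from the structures alone? The forecaster reasoned that the hydrogen transfer should polarise the molecule and that the carbon shift would become possible only afterwards. Within the hydrogen transfer, the forecaster thought that the old bond to N6 would stretch and that the new contact to N8 would tighten after it. The forecaster argued that the hydrogen would be largely across before the migrating carbon reached its midpoint, so it expected a path in two stages. The forecaster pictured the bridging of C1 between the two carbons as the costly part and expected a correspondingly costly climb. The forecaster judged that the transition state would be central.

Now the calculation, from the reactant end onward. Conventions for everything below: barriers are counted from the minimum at the reactant end of the path; unless something else is named they are given in electronic energy, in the gas phase, at B3LYP-D3(BJ)/def2-SVP; bond orders are Wiberg bond orders in the IAO basis and charges are IAO charges.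

Where do the four bonds stand at the start of the stretch? Worth looking at the distance from H6 to N8 and at the gap between C3 and C1: at 2% of the stretch of the path in which the bonds change the electronic energy at B3LYP-D3(BJ)/def2-SVP in the gas phase is 13.4 kcal/mol above the minimum at the reactant end of the path, with C3-C1 at 2.30 Å (bond order 0.03), N8-H6 at 1.82 Å (0.08), C4-C1 at 1.60 Å (0.87), N6-H6 at 1.03 Å (0.83).

On the sequence of the two bonds to hydrogen, the blind forecast that N6-H6 would change before N8-H6 along the path does not hold: along the path N6-H6 and N8-H6 change together. The hydrogen against the carbon skeleton is the next thing to check. For that pair, along the path N6-H6 changes before C4-C1. Within the skeleton, along the path C4-C1 changes before C3-C1. The blind forecast that the path would run in two stages does not hold: the path has a single stage.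

Where is the top? In the calculation, the transition state lies at 40% of the stretch of the path in which the bonds change. Regarding its character, the blind forecast that the transition state would be central holds: judged by how far the bond changes have come, the transition state is central.

How high is it? The path's own top gives a barrier in electronic energy above the minimum at the reactant end of the path at B3LYP-D3(BJ)/def2-SVP in the gas phase that comes to 53.6 kcal/mol. A single-point check on the same geometries yields a barrier in electronic energy above the minimum at the reactant end of the path at ωB97M-V/def2-TZVP//B3LYP-D3(BJ)/def2-SVP in the gas phase that comes to 56.9 kcal/mol. For the height, the blind forecast of 45.0 kcal/mol for the barrier in electronic energy above the minimum at the reactant end of the path at B3LYP-D3(BJ)/def2-SVP in the gas phase came out 8.6 kcal/mol too low.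

Past the top, the thing to watch is C1 between its two carbons, with H6 already worth a glance on the N8 side: at 74% of the stretch of the path in which the bonds change the electronic energy at B3LYP-D3(BJ)/def2-SVP in the gas phase is 41.3 kcal/mol above the minimum at the reactant end of the path, with C3-C1 at 2.00 Å (bond order 0.51), N8-H6 at 1.02 Å (0.85), C4-C1 at 2.16 Å (0.14), N6-H6 at 2.05 Å (0.05).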